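`CCC/[C:7](C)=[S+:6]/[O-:5].c1cncc([C:1]#[CH:9])c1>>CCC[C@:7]1(C)[S:6][O:5][CH:9]=[C:1]1c1cccnc1`

`CCC/[C:7](C)=[S+:6]/[O-:5].CC(C)[C:1]#[CH:9]>>CCC[C@@:7]1(C)[S:6][O:5][CH:9]=[C:1]1C(C)C`

Taken from left to right as drawn, the one reaction is a 1,3-dipolar cycloaddition of a sulfine (a thiocarbonyl oxide) to an alkyne and so is the other.

Same in both: the left-hand side holds the one sulfine, `CCC/[C:7](C)=[S+:6]/[O-:5]`, in which S6 carries O5 and is double-bonded to C7, and C7 carries a methyl and a propyl group. Formal charges: plus on S6, minus on O5. Its partner is a terminal alkyne with C1 triple-bonded to C9, and C9 carries a hydrogen. For the 3-pyridyl member that partner is `C#Cc1cccnc1`; for the isopropyl member it is `C#CC(C)C`.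

The right-hand side is one neutral molecule: `CCC[C@:7]1(C)[S:6][O:5][CH:9]=[C:1]1c1cccnc1` in the 3-pyridyl member, `CCC[C@@:7]1(C)[S:6][O:5][CH:9]=[C:1]1C(C)C` in the isopropyl member. Each is built on a ring of five atoms: C7, S6, O5, C9, C1. Two bonds form, the same two in both members: C7-C1 and O5-C9. C7-S6 drops to a single bond. C1-C9 is drawn triple on the left-hand side and double on the right-hand side. The formal charges on S6 and O5 are gone.

The changed group is the one on C1: a 3-pyridyl ring in the 3-pyridyl member, an isopropyl group in the isopropyl member. On the left-hand side it sits directly on C1, an alkyne carbon. On the right-hand side it sits on that same atom, now a ring atom bonded to C7 and C9. In the 3-pyridyl group, one ring carbon separates the nitrogen from the carbon attached to C1.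

Neither the kind of energy nor the level changes: each number is an electronic reaction energy at B3LYP-D3(BJ)/def2-SVP; which member has the lower, that is the more negative, reaction energy is said only for differences above 1.0 kcal/mol; a reaction energy is, for both members, the difference between the separate, relaxed molecules of the two sides, left-hand side subtracted from right-hand side; in the solvent model no structure is relaxed again: reactants and products stand as optimised in the gas phase.

For the reaction energy in the gas phase the calculation returns -57.8 kcal/mol for the 3-pyridyl member and -56.7 kcal/mol for the isopropyl member; the difference comes to 1.1 kcal/mol, and the lower value belongs to the 3-pyridyl member.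

In a conductor-like polarizable continuum model of acetonitrile the reaction energy of the 3-pyridyl member is -53.3 kcal/mol and that of the isopropyl member -51.7 kcal/mol; the 3-pyridyl member's reaction energy is the lower of the two, by 1.6 kcal/mol.

On paper, the isopropyl member's reaction forwards and the 3-pyridyl member's backwards add up to an exchange, whose energy is the isopropyl member's reaction energy less the 3-pyridyl member's.

Between the gas phase and the conductor-like model of acetonitrile the shifts in reaction energy are +4.5 kcal/mol for the 3-pyridyl member, +5.0 kcal/mol for the isopropyl member; the difference between the two changes by 0.5 kcal/mol, from +1.1 kcal/mol to +1.6 kcal/mol.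

In this class, where 566 pairs of 461 reactions are counted, signs aside, the median is 4.7 kcal/mol for a reaction energy's shift and 0.5 kcal/mol for a difference's change, and 1.0 kcal/mol bounds the change in eight pairs out of ten; of 435 pairs with a lower member in the gas phase, that member is still the lower in the conductor-like model of acetonitrile in 411, the other one in 1, and the call is too close in 23; that count includes this pair.

In the case of one more pair from this class, the difference in the gas phase serves as the estimate in the conductor-like model of acetonitrile, to within 1.0 kcal/mol eight times out of ten; in 411 of the 435 ranked pairs the lower member stays the same; single reaction energies are shifted at least twice as much, 4.7 kcal/mol against 0.5 kcal/mol in the median; the counts compare one setting with the other and give no verdict on the continuum model.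

Held against that rule, this pair's difference changes by 0.5 kcal/mol, within the rule's 1.0 kcal/mol; and the 3-pyridyl member keeps the lower reaction energy from the gas phase to the conductor-like model of acetonitrile.

How often such an estimate holds was counted on some computed cases of the class; for further cases it may hold less often.

A basis as small as def2-SVP describes oxidised sulfur poorly. The gas-phase reaction energies are better taken from ωB97M-V/def2-TZVP, which on the same geometries gives -46.4 kcal/mol for the 3-pyridyl member and -45.3 kcal/mol for the isopropyl member.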